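Read the labels in `N#C[C:5](=[CH2:8])[CH3:7].[CH2:4]=[CH2:6]>>N#C[C:5]([CH2:8][CH2:6][CH3:4])=[CH2:7]` and name the bonds that have to be made and broken. A carbon-carbon bond forms, a carbon-hydrogen bond forms, a carbon-hydrogen bond breaks, a carbon-carbon single bond becomes a double bond and two carbon-carbon double bonds become single bonds: this step and the other members of its class, steps that start from two molecules, taken from a public data set and computed anew, share this pattern of bonds. In the steps of one class the same bonds change and the same ones share an atom; the members have at most 10 non-hydrogen atoms.

What do you have on the left? One molecule is methacrylonitrile: C5 carries the cyano group, a double bond to the methylene carbon C8 and a single bond to the methyl carbon C7, and H7 is one of the three hydrogens on C7. The other is ethene, with a double bond between the methylene carbons C4 and C6 and no substituent on either. Which bonds do you have to make? C8-C6 forms, joining the methylene end of the nitrile to one end of ethene, and C4-H7 forms at the other end of ethene. Which one do you have to break? C7-H7 breaks, and H7 passes from C7 to C4. What happens to the double bonds? C5-C7 rises to a double bond, while C8-C5 and C6-C4 each drop to a single bond. At the saddle point, the reacting atoms C4, C6, C8, C5, C7 and H7 form a ring of six atoms. And what is new in the product? C7 is now a terminal methylene group, and C5 bears a propyl chain running through C8 and C6 to C4, a methyl carbon that holds the former H7.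

Geometries from B3LYP-D3(BJ)/def2-SVP; on them electronic energies in the gas phase, barriers from the separated molecules. The barrier of this step: 24.4 kcal/mol at B3LYP-D3(BJ)/def2-SVP; 32.3 kcal/mol at ωB97M-V/def2-TZVP; the move, +7.9 kcal/mol. Over 41 steps of the class, computed alike, that change has a median of +8.4 kcal/mol; its middle eight tenths run from +7.5 kcal/mol to +10.1 kcal/mol: this step lies inside that span. Add the class's median to a barrier at B3LYP-D3(BJ)/def2-SVP: in eight of ten or more of these steps the sum lay within 1.7 kcal/mol of the barrier at ωB97M-V/def2-TZVP; on a next step of the class allow for as much. This step's own barriers, 24.4 kcal/mol at B3LYP-D3(BJ)/def2-SVP and 32.3 kcal/mol at ωB97M-V/def2-TZVP, differ by 7.9 kcal/mol; the class's median added gives a sum of 32.8 kcal/mol, 0.5 kcal/mol away: within the allowance. This step is one of the 41 steps counted.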